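`COC(=O)[C:10]1=[C:4](C(F)F)[N:3](C)[C:5](=[O:8])[C:2]1=[O:1]`

The step is drawn with a methyl group on N3, a difluoromethyl group on C4 and a methyl ester group on C10: `COC(=O)[C:10]1=[C:4](C(F)F)[N:3](C)[C:5](=[O:8])[C:2]1=[O:1]>>COC(=O)[C:10](/[C:4](C(F)F)=[N:3]/C)=[C:2]=[O:1].[C-:5]#[O+:8]`. As drawn, from left to right, this step is a loss of carbon monoxide from a pyrrole-2,3-dione to an imidoylketene.

The reactant `COC(=O)[C:10]1=[C:4](C(F)F)[N:3](C)[C:5](=[O:8])[C:2]1=[O:1]` is a five-membered ring of N3, C4, C10, C2 and C5. C5 carries the carbonyl oxygen O8 and stands between N3 and C2, as the carbonyl carbon of a cyclic amide. C2 carries the carbonyl oxygen O1 and is joined to C10, as the carbon of a ketone. C4 and C10 share the carbon-carbon double bond of the ring.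

Two bonds break, N3-C5 and C5-C2, and these are the two ring bonds at C5. The ring opens at N3, and C5 leaves with O8 as carbon monoxide, `[C-:5]#[O+:8]`, drawn with a formal negative charge on C5 and a formal positive charge on O8. The C5-O8 bond, double in the ring, is drawn triple in this product.

The other ring atoms make up the open chain `C/[N:3]=[C:4](/[C:10](=[C:2]=[O:1])C(=O)OC)C(F)F`. N3-C4 rises to a double bond, the imine of this product. C10-C4 drops to a single bond. C2-C10 rises to a double bond, and C2 is the ketene carbon, bonded to C10 and O1. In this chain C10 links the ketene to the imine carbon C4.

Barriers are told in electronic energy, at B3LYP-D3(BJ)/def2-SVP; a solvent model enters by single points alone, on the geometries optimised in the gas phase; each barrier stands above the reactant at its lowest located minimum. In the gas phase this step's barrier is 46.5 kcal/mol; in a conductor-like polarizable continuum model of toluene it is 49.0 kcal/mol: the change of medium shifts the barrier by +2.5 kcal/mol. With 245 steps of this class counted, the barrier shifts by a median of +2.8 kcal/mol, in eight of ten steps by +2.1 kcal/mol to +3.2 kcal/mol; this step, itself counted, lies within that span. As for a further step of this class, the barrier in the gas phase plus 2.8 kcal/mol serves as the estimate of the one in the conductor-like model of toluene; the margin that goes with the estimate is 0.7 kcal/mol (so far does the span reach from its median); no error of a continuum model is in that margin, only the spread of the shift. This step's barrier by the rule is 46.5 kcal/mol plus 2.8 kcal/mol, which is 49.3 kcal/mol; the barrier computed in the conductor-like model of toluene is 49.0 kcal/mol, and that leaves 0.3 kcal/mol, inside the margin; the barrier in the gas phase, left as it is, lies 2.5 kcal/mol from the value computed in the conductor-like model of toluene.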